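`[Pd+:4](<-[P:1](c1ccccc1)(c1ccccc1)c1ccccc1)([c:3]1cccc(Sc2ccc3c(C)cc(=O)oc3c2)[n+]1[O-])<-[OH:6][B-:5](O)([c:2]1cccs1)O>>[Pd:4](<-[OH:6][B:5](O)O)(<-[P:1](c1ccccc1)(c1ccccc1)c1ccccc1)([c:3]1[n+](c(Sc2ccc3c(oc(cc3C)=O)c2)ccc1)[O-])[c:2]1cccs1`

I start at the far end of the drawing, at the methyl group on the coumarin. From that methyl I step along the lactone ring, past its carbonyl and its ring oxygen, into the fused benzene ring. A ring carbon there holds a sulfur. That sulfur is a thioether link, and its other side sits on a pyridine ring. The pyridine nitrogen carries an oxide, drawn with a plus on nitrogen and a minus on oxygen. Beside that nitrogen sits the carbon with the sulfur. On its other flank is C3, and C3 is bonded to Pd4. Now I am at the metal, and I look at what else it holds. The phosphine is triphenylphosphine, bound through P1. Pd4 also holds O6, through a dative arrow. O6 is a hydroxyl oxygen, and it is bonded to B5 as well. B5 carries further hydroxyl groups and a thiophene ring, attached through C2, the ring carbon beside the thiophene sulfur. The drawing puts a minus on boron and a plus on palladium. The step is a transmetalation from a bound boronate. The thienyl group is the traveller: it leaves boron and lands on palladium. A neural network potential, OrbMol v2, supplied both geometries and energies. I have questions the drawing leaves open. Where does C2 sit before anything happens? The drawing leaves it out, but C2 bridges B5 and Pd4 from the start. How is the metal arranged once the group is on its way? Around Pd4, C2 faces P1 and O6 faces C3 at the transition state. How far has the group travelled at that point? Pd4-C2 reads 2.15 Å at the transition state, against 2.27 Å in the form it leaves and 2.03 Å in the form it reaches. In the form it leaves C2-B5 is 1.68 Å, at the transition state 1.91 Å. What happens to the angle that holds C2 and O6 on the metal? In the form it leaves the angle C2-Pd4-O6 is 71°, at the transition state 77°, in the form it reaches 89°. Does boron keep its oxygen? B5-O6 is 1.58 Å in the form it leaves, 1.50 Å at the transition state and 1.41 Å in the form it reaches. And how does O6 sit on the metal? Pd4-O6 is 2.10 Å in the form it leaves and 2.12 Å at the transition state. Does the pyridine carbon on palladium take part? Pd4-C3 is 1.97 Å in the form it leaves, 1.97 Å at the transition state and 1.96 Å in the form it reaches. I write the whole change down in bonds. The bond Pd4-C2 is completed, and C2-B5 is lost. The potential learned to reproduce ωB97M-V/def2-TZVPD energies and forces. What does the step cost? Numbers mean electronic energy, gas phase, with barriers from the starting form, where nothing else is named. I get a 2.4 kcal/mol barrier in electronic energy. Only one starting conformer was followed. I note 3.2 kcal/mol as the free energy of activation at 298 K (low modes after Grimme). Counted from the start, the final form is 13.1 kcal/mol lower in electronic energy. In free energy at 298 K, end minus start is -13.4 kcal/mol. I also take down a barrier of 15.5 kcal/mol in electronic energy for the way back. This is one step of the cycle, from a complex taken as formed.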